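The structures of `O=[C:5]=[CH:4]C(F)(F)F.CC(C)(C)OC[CH:7]=[O:2]>>CC(C)(C)OC[C@@H:7]1[C@H:4](C(F)(F)F)[C:5](=O)[O:2]1` place a trifluoromethyl group on C4 of the ketene and a tert-butoxymethyl group on C7 of the aldehyde. C4 carries one hydrogen and the trifluoromethyl carbon with its three fluorines, and it is double-bonded to C5. C5 carries no hydrogen: it stands between two double bonds, one to C4 and one to the terminal oxygen of the ketene. C7 carries one hydrogen and a methylene group, and it is double-bonded to O2. The methylene group leads to an ether oxygen, and that oxygen bears the tert-butyl group. Neither partner holds a ring, and no atom in either structure bears a formal charge. Every atom of both partners reappears in the product. There C4 is bonded to C7 and C5 is bonded to O2, so two bonds form between the partners. The terminal oxygen of the ketene stays on C5 as a carbonyl oxygen, and O2 becomes a ring oxygen. The product as drawn holds a four-membered ring of three carbons and one oxygen, a beta-lactone. C4 and C7 are neighbours in that ring, and each carries four different groups, with a defined configuration drawn at both. The trifluoromethyl group and the tert-butoxymethyl group therefore stand on adjacent ring carbons.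

Energies are electronic, at B3LYP-D3(BJ)/def2-SVP; the barrier is counted from the complex of the two partners; each number in a solvent rests on single points at the gas-phase geometries and is set against the gas phase; 0.5 kcal/mol or less counts as about the same. In the calculation, the addition of the aldehyde to the ketene carries a barrier of 26.7 kcal/mol in the gas phase. For acetonitrile, the conductor-like model lowers the barrier by 0.7 kcal/mol; SMD lowers it by 1.1 kcal/mol. For toluene, the conductor-like model lowers the barrier by 0.3 kcal/mol; SMD lowers it by 0.5 kcal/mol: both count as about the same as in the gas phase. In the conductor-like model the barrier comes out about the same in acetonitrile and in toluene: 0.4 kcal/mol apart. By charge is meant the IAO charge. The labelled atoms are C4, the ketene carbon bearing the trifluoromethyl group; C5, the central ketene carbon; C7, the aldehyde carbon; and O2, the aldehyde oxygen; at them C4-C7 and C5-O2 form, C4-C5 drops to a single bond and C7-O2 drops to a single bond. At the transition state the labelled atoms bear about as much charge, signs aside, as at the reactant end of the path. In every 100 steps computed alike whose labelled atoms bear about as much charge, signs aside, at the transition state, acetonitrile in the conductor-like model lowers the barrier in 46, raises it in 18 and leaves it about the same in 36: this step belongs to the 46 with the lower barrier; in SMD acetonitrile lowers this step's barrier.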